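`CC[CH:4]=[N+:7]=[N-:2].C1COC([C:8]#[N:6])O1`

The diazo carbon C4 of `CC[CH:4]=[N+:7]=[N-:2]` bears an ethyl group and one hydrogen, and the chain runs on through N7, with the formal positive charge, to the terminal N2, with the formal negative charge. The cyano carbon C8 of `C1COC([C:8]#[N:6])O1` is bonded to a ring carbon that stands between two oxygen atoms, and N6 is the terminal atom of the triple bond. That ring has five members, two oxygens and three carbons. The product is `CC[C@H:4]1[N:7]=[N:2][N:6]=[C:8]1C1OCCO1`. The step drawn here, read from left to right, is a 1,3-dipolar cycloaddition of a diazo compound to a cyano group. Two bonds form: C4-C8 joins the diazo carbon to the cyano carbon, and N2-N6 joins the terminal nitrogen of each reactant. C4-N7 drops to a single bond, and C8-N6 drops to a double bond. No bond between the labelled atoms is gone altogether. The new ring has five members, running C4, N7, N2, N6, C8, and holds three nitrogens and two carbons. C4 is a stereocentre in the product, drawn as one configuration, with the ethyl group, the hydrogen, N7 and C8 as its neighbours. The product bears no formal charges. Electronic energies in the gas phase are used throughout; by reaction energy is meant the difference between the separate, relaxed molecules of the two sides; the two levels differ in how the energy is computed, not in the structures: the geometries are those of B3LYP-D3(BJ)/def2-SVP. At B3LYP-D3(BJ)/def2-SVP this step's reaction energy is -18.6 kcal/mol; at ωB97M-V/def2-TZVP it is -21.0 kcal/mol: a shift of -2.4 kcal/mol. Among the 64 steps counted for this class, the shift has a median of -2.8 kcal/mol, eight of ten from -4.2 kcal/mol to -0.3 kcal/mol; this step, not one of those counted, lies inside that span. With a further step of this class in hand, take 2.8 kcal/mol off the value at B3LYP-D3(BJ)/def2-SVP, and the result estimates that step's reaction energy at ωB97M-V/def2-TZVP, with a margin of 2.5 kcal/mol, as far as that span reaches from the median; such a margin covers the move from one level to the other and says nothing of the error left at the second; in this class the margin exceeds half of the median shift (2.5 kcal/mol against 2.8 kcal/mol): eight of ten counted steps shift the same way, by anything from -4.2 kcal/mol to -0.3 kcal/mol, so the rule gives the direction rather than the size. Applied to this step, the rule turns -18.6 kcal/mol into -21.4 kcal/mol (less 2.8 kcal/mol), against -21.0 kcal/mol at ωB97M-V/def2-TZVP, 0.4 kcal/mol away, inside the margin; taken over unchanged, the value at B3LYP-D3(BJ)/def2-SVP would lie 2.4 kcal/mol from the one at ωB97M-V/def2-TZVP.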